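The case pairs two small nitrogen compounds, and the reading starts from the structures as drawn. The first partner is `[H]/N=N/[H]`, labelled `[H]/[N:8]=[N:1]/[H]`: a nitrogen-nitrogen double bond in which N1 and N8 each carry one hydrogen and nothing else. The second is `[H]/N=C\N`, labelled `[H]/N=[CH:5]\[NH2:7]`. Its carbon C5 bears the hydrogen H5, is doubly bonded to an unlabelled imine nitrogen, and is singly bonded to the amino nitrogen N7, which holds H7 and one further hydrogen. The products are `NN` and `N=C=N`, so both hydrogens leave the second partner and end on the first.

The whole change is written `[H]/[N:8]=[N:1]/[H].[H]/N=[CH:5]\[NH2:7]>>[NH2:1][NH2:8].N=[C:5]=[NH:7]`. N1-H5 forms and N8-H7 forms. C5-H5 breaks and N7-H7 breaks. In the drawn structures C5-N7 rises to a double bond and N1-N8 drops to a single bond. The reacting atoms N1, N8, H7, N7, C5 and H5 form a ring of six atoms at the transition state.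

Three things are open. Where on the path does the transition state lie? Do the two hydrogens move in one stage, and which of the four bonds to hydrogen has come further at the top? How high is the barrier?

Two conventions are needed for what comes next. For the bonds, by bond order is meant the Wiberg bond order in the IAO basis. For the energies, what follows is electronic energy at B3LYP-D3(BJ)/def2-SVP in the gas phase wherever nothing else is named, with each barrier counted from the complex of the two partners.

The path is taken from the reactant end, and what there is to look at is the position of H5 between C5 and N1 and that of H7 between N7 and N8. In the calculation, at 25% of the stretch of the path in which the bonds change the electronic energy at B3LYP-D3(BJ)/def2-SVP in the gas phase is 29.9 kcal/mol above the complex of the two partners, with N1-H5 at 1.53 Å (bond order 0.17), N8-H7 at 1.64 Å (0.13), C5-H5 at 1.12 Å (0.74), N7-H7 at 1.03 Å (0.78).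

The next thing to look at is the top of the profile and its place on the path. According to the computed path, the transition state lies at 46% of the stretch of the path in which the bonds change, and judged by how far the bond changes have come, the transition state is central. The climb to it comes out as a barrier in electronic energy above the complex of the two partners at B3LYP-D3(BJ)/def2-SVP in the gas phase that comes to 45.5 kcal/mol. On the same geometries a second treatment yields a barrier in electronic energy above the complex of the two partners at ωB97M-V/def2-TZVP//B3LYP-D3(BJ)/def2-SVP in the gas phase that comes to 55.9 kcal/mol.

How do the two transfers compare at that point? For the hydrogen H5 itself, at the transition state, C5-H5 and N1-H5 are about equally far along. Between the two new bonds, at the transition state, N1-H5 is further along than N8-H7; between the two bonds that break, at the transition state, N7-H7 is less advanced than C5-H5. As for the number of stages, the path has a single stage.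

What remains is the product end, where the question is what is left of the contacts of H5 with C5 and of H7 with N7. The computed structures show that at 98% of the stretch of the path in which the bonds change the electronic energy at B3LYP-D3(BJ)/def2-SVP in the gas phase is 11.2 kcal/mol above the complex of the two partners, with N1-H5 at 1.02 Å (bond order 0.90), N8-H7 at 1.02 Å (0.86), C5-H5 at 2.14 Å (0.02), N7-H7 at 1.80 Å (0.07).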